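What sits on and next to the reacting atoms of `COC(=O)[C:9]1=[C:6](c2cccc(F)c2)[CH2:4][C:3](=[O:8])[CH2:2]1>>COC(=O)[C:9]([C:6](c1cccc(F)c1)=[CH2:4])=[CH2:2].[C-:3]#[O+:8]`? C3 is the carbonyl carbon of a five-membered ring and carries O8. Its two ring neighbours, C2 and C4, are methylene carbons. C2 is bonded to C9, which bears the methyl ester group. C4 is bonded to C6, which bears a phenyl ring with a fluorine at its meta position. C9 and C6 are joined by the one carbon-carbon double bond of the ring.

As drawn, from left to right, this step is a cheletropic loss of carbon monoxide from a cyclic ketone to a diene.

Which bonds of the ring are lost? Two bonds break, C4-C3 and C2-C3, and C3 is an end of each. C3 and O8 leave as carbon monoxide, and the five-membered ring is gone. C3-O8 is a double bond in the ketone and a triple bond in the carbon monoxide, where C3 bears the formal negative charge and O8 the formal positive one.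

What is new in the open-chain product? C4-C6 rises to a double bond. C9-C2 rises to a double bond. C4 and C2 are now the methylene ends of the diene, and C6-C9 drops to a single bond between the two new double bonds.

Geometries from B3LYP-D3(BJ)/def2-SVP; on them electronic energies in the gas phase, barriers from the reactant at its lowest located minimum. This step's barrier reads 57.0 kcal/mol at B3LYP/def2-SVP and 54.2 kcal/mol at B3LYP-D3(BJ)/def2-SVP, a move by -2.8 kcal/mol. The 386 steps of its class computed alike show -1.1 kcal/mol in the median for that change, eight of ten between -1.8 kcal/mol and -0.6 kcal/mol: this step lies under the lower end of that span. For a next step computed alike expect the barrier at B3LYP-D3(BJ)/def2-SVP within 0.7 kcal/mol of its barrier at B3LYP/def2-SVP plus the class's median: eight of ten or more of the counted steps lay inside. With nothing added this step's barriers at B3LYP/def2-SVP and at B3LYP-D3(BJ)/def2-SVP lie 2.8 kcal/mol apart; the class's median added gives a sum of 55.9 kcal/mol, 1.7 kcal/mol away: outside the allowance. The 386 steps counted include this step.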